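`O=[S@:5](c1ccccc1F)[O:3][CH2:2][CH:6]=[CH2:7]`

C7-S5 has to form and C2-O3 has to break: that is my starting point in `O=[S@:5](c1ccccc1F)[O:3][CH2:2][CH:6]=[CH2:7]>>O=[S@@:5](c1ccccc1F)([CH2:7][CH:6]=[CH2:2])=[O:3]`.

As drawn, from left to right, this step is a [2,3] rearrangement of an allyl sulfinate to an allyl sulfone.

I read the rest off the drawing. O3 links S5 and C2 in the reactant. C2 is a methylene carbon joined to C6, and C6 carries the double bond to C7. S5 also holds a doubly bonded oxygen and an aryl ring. That ring has a fluorine on the carbon next to the one bonded to S5. In the product, S5 holds C7 and two doubly bonded oxygens. C7-C6 drops to a single bond. C6-C2 rises to a double bond. O3-S5 rises to a double bond. So S5, O3, C2, C6 and C7 are the atoms I track.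

Does an intermediate lie on the way? I settle that now. Along the path the bonds change in one stage. The reacting atoms form a ring of five atoms at the transition state. The saddle point has a single imaginary frequency of 334i cm-1. What moves in that mode? Of the stretching of the two forming and breaking bonds in the imaginary mode, C2-O3 makes up 83%.

Now the geometry. The optimised structure has lengths of 2.53 Å for C7-S5 and 2.06 Å for C2-O3 at the transition state. For scale, I look at the two ends: the reactant has a C2-O3 distance of 1.43 Å at the reactant end of the path, and the product has a C7-S5 distance of 1.83 Å at the product end of the path.

Bond orders are Wiberg bond orders in the IAO basis and charges are IAO charges, at B3LYP-D3(BJ)/def2-SVP. Which bond has come further? C2-O3 has made 62% of its change in bond order at the transition state, and C7-S5 has made 30% of its change in bond order. Along the path C2-O3 changes before C7-S5. Where does that put the saddle point? The transition state is central.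

What happens to the charges on O3 and S5 on the way there? I take oxygen next. I find O3 with a charge of -0.56 e at the reactant end of the path and O3 with a charge of -0.74 e at the transition state. For sulfur I find S5 with a charge of 1.25 e at the reactant end of the path and S5 with a charge of 1.46 e at the transition state.

Only now do I ask about energy. The setting, unless another is named: electronic energy, ωB97M-V/def2-TZVP//B3LYP-D3(BJ)/def2-SVP, the gas phase; a barrier is measured from the minimum at the reactant end of the path. How high is the climb? The calculation gives a barrier in electronic energy above the minimum at the reactant end of the path at ωB97M-V/def2-TZVP//B3LYP-D3(BJ)/def2-SVP in the gas phase that comes to 34.7 kcal/mol. Where does the step end? It closes with a reaction energy in electronic energy between the minima at the two ends of the path at ωB97M-V/def2-TZVP//B3LYP-D3(BJ)/def2-SVP in the gas phase that comes to -10.5 kcal/mol.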